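`N#CC[C:4]#[N+:2][N-:9][CH:7]=[CH2:5]`

Which groups sit on the reacting atoms as drawn? A cyanomethyl group sits on C4 and a vinyl group on N9 in `N#CC[C:4]#[N+:2][N-:9][CH:7]=[CH2:5]>>N#CC[C:4]1=[N:2][N:9]=[CH:7][CH2:5]1`. The step drawn here, read from left to right, is a 1,5-electrocyclisation of an N-vinyl nitrile imine.

What does the reactant look like, atom by atom? It is an open chain with no ring. C4, N2 and N9 stand in a row: C4 is triple-bonded to N2, N2 bears the formal positive charge, and N9 bears the formal negative charge. N9 has two neighbours, N2 and C7. C7 carries one hydrogen and a double bond to C5, and C5 is a methylene end with two hydrogens. C4 has two neighbours as well, N2 and the methylene carbon of the cyanomethyl group, and it carries no hydrogen. The cyano group of that substituent is drawn unchanged on both sides of the arrow.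

Which atoms meet? The chain C4, N2, N9, C7, C5 holds five atoms, and C4 and C5 are its two ends. Joining those two ends closes a ring.

Which bonds change? C4-C5 forms as a new bond between the two ends. N9-C7 rises to a double bond. C7-C5 drops to a single bond. C4-N2 is a triple bond on the left of the arrow and a double bond on the right.

What is new in the product? It holds a five-membered ring of C4, N2, N9, C7 and C5, and it is drawn free of formal charges. C4 now bears the cyanomethyl group outside the ring, and C5 is a ring methylene joined to C4 and C7.

Counted from the reactant at its lowest located minimum: electronic energies, gas phase, geometries from B3LYP-D3(BJ)/def2-SVP throughout. The barrier of this step: 19.8 kcal/mol at B3LYP/def2-SVP; 17.8 kcal/mol at B3LYP-D3(BJ)/def2-SVP; the move, -2.0 kcal/mol. Of its class 52 steps are computed alike: for them that move has a median of -1.8 kcal/mol, and eight of ten lie between -2.0 kcal/mol and -1.2 kcal/mol: this step lies at the lower edge of that span. In eight of ten or more of these steps the class's median, added to the barrier at B3LYP/def2-SVP, gave the barrier at B3LYP-D3(BJ)/def2-SVP to within 0.6 kcal/mol: on a next step of the class computed alike allow for that much. This step's own sum, 18.0 kcal/mol, misses its barrier at B3LYP-D3(BJ)/def2-SVP by 0.2 kcal/mol: within the allowance; without the median added the miss is 2.0 kcal/mol; this step is one of the 52 steps counted.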